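On seeing `[H]/N=[C:6](\[O:4][CH:5]=O)[CH:9]=[O:7]`, the forecaster thought of a fragmentation in which one molecule gives three closed-shell pieces while a hydrogen changes carbons. The drawn structures set the frame. In the reactant H9 is bonded to the aldehyde carbon C9, C9 is bonded to C6, C6 carries O4, and O4 carries the formyl carbon C5. On the product side stand `[O+:7]#[C-:9]`, `O=[CH2:5]` and `N=[C:6]=[O:4]`. Between the two pictures C5-H9 forms, while C9-H9 breaks, O4-C5 breaks and C6-C9 breaks. The atoms H9, C9, C6, O4 and C5 make up a ring of five atoms at the transition state.

The forecaster judged this cyclic array to be a tight arrangement for a hydrogen shift, and it reasoned that the barrier should therefore exceed that of a shift through a wider ring. The forecaster argued that the receiving carbon is a carbonyl carbon, so that the transfer would have hydride-like character. It thought that the aldehyde carbon-hydrogen bond is polarised against such a transfer. In the forecaster's view the aldehyde carbon would become a good donor only as its bond to C6 gives way and carbon monoxide is released. The forecaster reasoned that cutting two strong sigma bonds with the hydrogen only partly handed over should be costly, and it expected a barrier like that of an aldehyde decarbonylation with an added penalty for the small ring. For the geometry, the forecaster pictured the hydrogen roughly equidistant from donor and acceptor, with C9-H9 expected to be stretched. The forecaster expected the ester-type bond O4-C5 to be lengthened substantially. The forecaster reasoned that bond cleavage and hydrogen transfer would advance jointly, and it concluded that the transition state should be central.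

The data set of Grambow, Pattanaik and Green gives the saddle point and the energies at B97-D3/def2-mSVP: electronic energies in the gas phase, each side as the set optimised it, the molecules of a side together as one complex. Ours, at B3LYP-D3(BJ)/def2-SVP on the set's geometries, are the bond orders (Wiberg, IAO basis), the IAO charges and any energy named at that level. The set checked that the motion of the imaginary mode fits the bonds that change, and it reports no path followed down from the saddle point.

The geometry of the saddle point comes next, and the calculation gives C5-H9 at 1.23 Å and C9-H9 at 1.53 Å and O4-C5 at 2.12 Å and C6-C9 at 1.61 Å at the transition state. For reference, the reactant has C9-H9 measuring 1.11 Å in the reactant and O4-C5 measuring 1.38 Å. On the two bonds to the hydrogen: C9-H9 at the transition state, 1.53 Å, is longer than C5-H9, 1.23 Å. The hydrogen, which the forecaster expected to be roughly equidistant, lies nearer the acceptor than forecast. The bond orders say how much of each change is made in this one picture. For the hydrogen, C5-H9 has made 70% of its change in bond order at the transition state, and C9-H9 has made 71% of its change in bond order. For the two heavy-atom bonds, O4-C5 has made 78% of its change in bond order, and C6-C9 has made 19% of its change in bond order. On these two bonds, the bond order of C6-C9 at the transition state, 0.78, is larger than that of O4-C5, 0.22. The guess that bond cleavage and hydrogen transfer would advance jointly does not hold for C6-C9, which lags behind the transfer. For the ring as a whole, on average the four forming and breaking bonds stand at 59% of their change in bond order at the transition state, and the calculation gives a synchronicity of 0.77 at the transition state.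

The energies can now be set beside the geometry. The calculation gives a barrier of 44.9 kcal/mol above the reactant. The two sides are related by a reaction energy of 2.0 kcal/mol. For the back reaction the calculation gives a 42.9 kcal/mol reverse barrier above the products' complex.

The verdicts come item by item. On the height of the saddle point: the blind forecast of 55.0 kcal/mol for the barrier lies 10.1 kcal/mol over the calculated value. On the donor bond of the hydrogen: the blind forecast of 1.35 Å for C9-H9 at the transition state is 0.18 Å shorter than the calculated value. On the carbon-oxygen bond: the forecast of 1.85 Å for O4-C5 is 0.27 Å shorter than the calculated value. On the position of the saddle point: the blind forecast that the transition state would be central holds: this is a central transition state.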